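`C[C:7]#[N+:4][N-:3]/[C:6](C)=[N:8]/c1ccncc1`

Three substituents flank the reacting chain in this case: a methyl group on C7, a second methyl group on C6, and a six-membered ring with one nitrogen on N8, attached through the ring carbon opposite that nitrogen. The reaction as drawn is `C[C:7]#[N+:4][N-:3]/[C:6](C)=[N:8]/c1ccncc1>>C[c:7]1[n:4][n:3][c:6](C)[n:8]1-c1ccncc1`. Read along the chain, the reactant runs C7, N4, N3, C6, N8. C7 is triply bonded to N4, which bears a formal positive charge. N3, next to it, bears a formal negative charge and is singly bonded to C6, and C6 is doubly bonded to N8. The two ends of this chain, C7 and N8, share no bond in the reactant and are bonded in the product. C7-N8 forms and closes the chain on itself. One bond forms and none breaks, so the product is an isomer of the reactant: no atom leaves and none arrives.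

The product is a triazole, with a five-membered ring of three nitrogens and two carbons. Its two methyl groups stand on the two ring carbons, and the six-membered ring stands on the ring nitrogen between those carbons. The other two ring nitrogens, N3 and N4, are bonded to each other and carry no substituent. The formal charges of the reactant are absent from the product as drawn. Each substituent stays on the atom that bore it in the open chain, and the six-membered ring appears unchanged on both sides of the equation. How high is the barrier to this closure, and how far does it differ from one setting to another?

Each number in a solvent rests on single points at the gas-phase geometries, in electronic energy at B3LYP-D3(BJ)/def2-SVP, and is set against the gas phase; the barrier is counted from the minimum at the reactant end of the path; up to 0.5 kcal/mol counts as about the same. The calculation gives the ring closure a barrier of 5.5 kcal/mol in the gas phase. For acetonitrile, the conductor-like model raises the barrier by 0.9 kcal/mol; SMD raises it by 1.0 kcal/mol. For toluene, the conductor-like model raises the barrier by 0.4 kcal/mol; SMD raises it by 0.6 kcal/mol: the first counts as about the same as in the gas phase. The nitrogen of the six-membered ring lies outside the reacting chain and carries no formal charge on either side of the equation. Acetonitrile and toluene leave the barrier about where the other does, 0.5 kcal/mol apart, both in the conductor-like model. Charges are IAO charges. The labelled atoms are the carbons C6 and C7 and the nitrogens N3, N4 and N8, the five atoms of the open chain as drawn; at them C7-N8 forms, N3-C6 gains double-bond character, and C7-N4, drawn triple, and C6-N8, drawn double, drop in bond order. Signs aside, the labelled atoms bear about as much charge at the transition state as at the reactant end of the path. Take 100 steps computed alike whose labelled atoms bear about as much charge, signs aside, at the transition state: acetonitrile in the conductor-like model lowers the barrier in 46 of them, leaves it about the same in 36 and raises it in 18; this step is among the 18 with the higher barrier; in SMD acetonitrile raises this step's barrier.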